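What happens in the step `CCC[C:7]#[N+:5][CH-:8]/[CH:10]=[CH:6]\[CH3:1]>>CCC/[CH:7]=[N:5]/[CH:8]=[CH:10]\[CH:6]=[CH2:1]`: which bonds change, what does the transition state look like, and how high is the barrier?

Start with the groups on the reacting atoms. C7 carries a propyl chain and is triply bonded to N5, which bears the positive formal charge. N5 is joined to C8, the carbon with the negative formal charge. C8 is joined to C10, C10 is double bonded to C6, and C6 carries the methyl carbon C1, which holds H1.

The step drawn here, read from left to right, is a [1,6] shift of hydrogen from a methyl group, cis to the dipole on the far carbon of the vinyl group, to the nitrile carbon of a C-vinyl nitrile ylide, giving a 2-azatriene.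

In the drawing, H1-C7 forms and H1-C1 breaks. C1-C6 rises to a double bond, C10-C8 rises to a double bond, C6-C10 drops to a single bond, and C7-N5 drops from a triple to a double bond. C8-N5 is drawn single on both sides. This leaves several questions open: what do the two bonds to H1 look like at the saddle point, what happens along the chain, and where does the step end?

Take the lengths of the bonds to H1. The saddle point shows H1-C7 at 1.42 Å and H1-C1 at 1.31 Å at the transition state. The two ends of the path offer the reference, with H1-C1 at 1.11 Å at the reactant end of the path and H1-C7 at 1.11 Å at the product end of the path.

The bond orders are of Wiberg's kind, in the IAO basis and the charges are IAO charges, at B3LYP-D3(BJ)/def2-SVP. How far has each of the two bonds to H1 come? The calculation finds an H1-C7 bond order of 0.40 at the transition state and an H1-C1 bond order of 0.53. Measured against the ends of the path, H1-C7 stands at 43% of its change in bond order, while H1-C1 stands at 44% of its change in bond order. H1-C1 and H1-C7 are about equally far along at the transition state, with a synchronicity of 0.99 at the transition state.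

Does H1 change its charge on its way across? It carries 0.13 e on H1 at the reactant end of the path and 0.12 e on H1 at the transition state.

What has become of the chain between C1 and N5 at this point? The optimised structure has a C1-C6 bond order of 1.27, a C10-C8 bond order of 1.31 and a C6-C10 bond order of 1.55. The link to nitrogen stands at a C8-N5 bond order of 1.41.

Where between reactant and product does this structure lie? The saddle point is central, and the path runs in one stage.

How high is the climb, and where does it lead? Here the level is ωB97M-V/def2-TZVP//B3LYP-D3(BJ)/def2-SVP in the gas phase, energies are told in free energy (harmonic, 1 atm) and a barrier is measured from the reactant at its lowest located minimum, save where something else is named. The calculation gives a barrier of 14.2 kcal/mol at ωB97M-V/def2-TZVP//B3LYP-D3(BJ)/def2-SVP in the gas phase, in free energy (harmonic, 1 atm), above the reactant at its lowest located minimum. The step closes with a reaction energy of -26.7 kcal/mol at ωB97M-V/def2-TZVP//B3LYP-D3(BJ)/def2-SVP in the gas phase, in free energy (harmonic, 1 atm), between the reactant and the product, each at its lowest located minimum.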